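`C/[C:8]([C:6](O)=[O:2])=[CH:5]\N`

The bonds that have to be made and broken, with C5-O2 the one that is new, are read from the labels of the reaction `C/[C:8]([C:6](O)=[O:2])=[CH:5]\N>>C[C:8]1=[C:6](O)[O:2][C@H:5]1N`. A carbon-oxygen bond forms, a carbon-carbon single bond becomes a double bond, a carbon-carbon double bond becomes a single bond and a carbon-oxygen double bond becomes a single bond: this pattern the step shares with the other members of its class, steps that start from one molecule, all from a public data set, all recomputed alike. Of a structure only the changing bonds, and which of them have an atom in common, decide on membership; 9 non-hydrogen atoms is the largest member's size. The reactant is an uncharged, open-chain unsaturated carboxylic acid with an amino group on its double bond. C8 bears a methyl group and the carboxyl carbon C6, and it is doubly bonded to C5. C5 carries one hydrogen and the amino group. C6 carries a hydroxyl group and the carbonyl oxygen O2. C5-O2 forms between that carbonyl oxygen and the carbon bearing the amino group. C8-C5 and C6-O2 each drop to a single bond, so no link between heavy atoms is lost outright. C6-C8 rises to a double bond. At the saddle point the reacting atoms C5, O2, C6 and C8 form a ring. The product is a four-membered ring of three carbons and one oxygen, in which C6 bears the hydroxyl group and the ring oxygen, and C5 is a new stereocentre bearing hydrogen, the amino group and the ring oxygen. Geometries from B3LYP-D3(BJ)/def2-SVP; on them electronic energies in the gas phase, barriers from the minimum at the reactant end of the path. This step's barrier reads 46.9 kcal/mol at B3LYP-D3(BJ)/def2-SVP and 44.8 kcal/mol at ωB97M-V/def2-TZVP, a move by -2.1 kcal/mol. In its class, 123 steps computed alike, the same change comes to -2.1 kcal/mol in the median and to between -4.3 kcal/mol and -0.6 kcal/mol in eight of ten: this step lies inside that span. The class moves by -2.1 kcal/mol in the median, by less than its allowance; on a single step the median may help or not; what carries over to a next step computed alike is the barrier at B3LYP-D3(BJ)/def2-SVP plus the class's median, with an allowance of 2.2 kcal/mol, as an estimate of the barrier at ωB97M-V/def2-TZVP: in the class itself that held for eight of ten or more of the steps. This step itself: 46.9 kcal/mol at B3LYP-D3(BJ)/def2-SVP against 44.8 kcal/mol at ωB97M-V/def2-TZVP, 2.1 kcal/mol apart; with the median added 44.8 kcal/mol, 0.0 kcal/mol apart: within the allowance. This step is itself among the 123 steps counted.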